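Both reactions start from the same ring, `O=c1o[cH:6][cH:1][cH:8][c:3]1F`, and differ only in the alkyne, which is `C#Cc1ncco1` in one member and `C#C` in the other. In the ring, C3 carries the fluorine and stands next to the lactone carbonyl carbon, while C6 is bonded to the ring oxygen. C1 and C8 lie between these two atoms. The oxazol-2-yl case is drawn as `O=c1o[cH:6][cH:1][cH:8][c:3]1F.c1coc([C:7]#[CH:4])n1>>O=C1O[C@@H:6]2[CH:1]=[CH:8][C@@:3]1(F)[CH:4]=[C:7]2c1ncco1`. Two bonds form, C3-C4 and C6-C7, and C8-C1 rises to a double bond, while C4-C7 drops from a triple to a double bond and C1-C6 and C3-C8 become single bonds. The one change is the group on C7: an oxazol-2-yl ring in one member, hydrogen in the other. It sits directly on an atom that gains a bond, and C4, at the other end of the alkyne, carries hydrogen in both.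

The forecaster judged the unsubstituted alkyne to be a poor partner for this diene. It reasoned that the frontier orbitals of that alkyne would lie far in energy from those of the pyranone. The forecaster argued that the ring on C7 would withdraw electron density from the alkyne and lower its empty orbital. This should bring that orbital closer to the filled orbital at C6. The forecaster concluded that the oxazol-2-yl member would have the clearly lower barrier, and it expected a distinct gap between the two.

Barriers are counted from the separated molecules; unless something else is named they are given in electronic energy, in the gas phase, at ωB97M-V/def2-TZVP//B3LYP-D3(BJ)/def2-SVP. On the direction of the effect, the blind forecast that the oxazol-2-yl member would have the lower barrier holds: the barrier in electronic energy above the separated molecules at ωB97M-V/def2-TZVP//B3LYP-D3(BJ)/def2-SVP in the gas phase for the hydrogen member, 21.3 kcal/mol, is higher than that for the oxazol-2-yl member, 17.1 kcal/mol. The blind forecast of 3.0 kcal/mol for the gap by which the oxazol-2-yl member would lie below the other, both barriers taken in electronic energy above the separated molecules at ωB97M-V/def2-TZVP//B3LYP-D3(BJ)/def2-SVP in the gas phase, came out 1.2 kcal/mol too small, which counts as a hit. In the calculation, the barrier in electronic energy above the separated molecules at ωB97M-V/def2-TZVP//B3LYP-D3(BJ)/def2-SVP in the gas phase of the oxazol-2-yl member lies 4.2 kcal/mol below that of the hydrogen member.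

The transition states come next. The charges are IAO charges and the bond orders are of Wiberg's kind, in the IAO basis, at B3LYP-D3(BJ)/def2-SVP. The bond to ask about is C6-C7, at the atom that carries the group, and then its partner C3-C4. At the transition state of the oxazol-2-yl member, C6-C7 and C3-C4 are about equally far along, and C6-C7 and C3-C4 are about equally far along at the transition state of the hydrogen member. The calculation puts the evenness of the two new bonds at a synchronicity of 0.98 at the transition state of the oxazol-2-yl member and a synchronicity of 0.93 at the transition state of the hydrogen member. The transition state is early in both members. Across the reacting atoms, the two members are about the same in the mean share of their change in bond order that the two forming bonds have made, the charge on C3, the charge on C6 and the charge on C4, all at the transition state. The atom that carries the group remains, and here the charge on C7 at the transition state of the hydrogen member, -0.20 e, is more negative than that at the transition state of the oxazol-2-yl member, -0.07 e.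

The step ends at `O=C1O[C@@H]2C=C[C@@]1(F)C=C2c1ncco1` for the oxazol-2-yl member and at `O=C1O[C@H]2C=C[C@]1(F)C=C2` for the hydrogen member. For these products, the reaction energy in electronic energy between the separate, relaxed molecules of the two sides at ωB97M-V/def2-TZVP//B3LYP-D3(BJ)/def2-SVP in the gas phase for the oxazol-2-yl member, -46.3 kcal/mol, is lower than that for the hydrogen member, -40.9 kcal/mol. A second pair of barriers completes the comparison: the barrier in electronic energy above the separated molecules at B3LYP-D3(BJ)/def2-SVP in the gas phase for the hydrogen member, 17.4 kcal/mol, is higher than that for the oxazol-2-yl member, 12.9 kcal/mol.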